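Student: How high is the barrier for moving the ring hydrogen of `Nc1ccc[nH]1` onto the amino nitrogen, and what does the transition state look like?

Tutor: Let us start where a forecaster started who saw only the drawn structures and no number. The forecaster thought of a plain shift of a proton between two neighbouring positions, with nothing to assist it. To follow that, look at the labelled reaction, `c1cc([NH2:4])[nH:7]c1>>c1c[c-]([NH3+:4])[n:7]c1`. H7 sits on the ring nitrogen N7. The amino nitrogen N4 hangs on the ring carbon next to N7. In the step N7-H7 breaks and N4-H7 forms, and the product `[NH3+:4][c-]1ccc[n:7]1` is drawn with a positive formal charge on N4 and a negative one on the carbon that bears it. One carbon separates the two nitrogens, so the reacting atoms N7, that carbon, N4 and H7 make a ring of four atoms at the transition state.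

The forecaster reasoned that such a small ring would force the bridging hydrogen into a bent arrangement with poor overlap. It expected this alone to make the transfer costly. The forecaster also argued that the product should lie high in energy above the neutral starting molecule. In the forecaster's view the separated charges would find no support from any surroundings. From these two thoughts it expected a high barrier. The forecaster inferred that a costly product would push the transition state toward the product side. It therefore expected a late transition state. The new bond to N4 should then already be rather short, and the old bond to N7 should be visibly stretched.

Now to what the calculation gives, beginning with the geometry. The hydrogen starts with N7-H7 measuring 1.01 Å at the reactant end of the path. At the saddle point the calculation gives lengths of 1.29 Å for N4-H7 and 1.41 Å for N7-H7 at the transition state. At the other end the calculation gives N4-H7 measuring 1.03 Å at the product end of the path. The saddle point carries a single imaginary frequency of 1606i cm-1, and in that motion N7-H7 makes up 52% of the stretching of the two forming and breaking bonds in the imaginary mode.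

How far has each bond changed there? A word on the terms is needed: by bond order is meant the Wiberg bond order in the IAO basis, by charge the IAO charge, at B3LYP-D3(BJ)/def2-SVP. The calculation gives a bond order of 0.48 for N4-H7 at the transition state and a bond order of 0.39 for N7-H7. Expressed as progress, on average the two forming and breaking bonds stand at 57% of their change in bond order. As for the course of the transfer, along the path the bonds change in one stage.

The charges tell where the electrons sit while the hydrogen is under way. For the nitrogen that receives it, the calculation gives a charge of -0.54 e on N4 at the reactant end of the path, and then a charge of -0.40 e on N4 at the transition state. For the nitrogen that gives it up, the values are a charge of -0.22 e on N7 at the reactant end of the path and then a charge of -0.34 e on N7 at the transition state.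

Only now does your question about the height come up. On the convention, energies are given in electronic energy at M06-2X/def2-TZVP//B3LYP-D3(BJ)/def2-SVP in the gas phase, unless something else is named, and a barrier is counted from the minimum at the reactant end of the path. The calculation gives a barrier of 52.5 kcal/mol in electronic energy above the minimum at the reactant end of the path at M06-2X/def2-TZVP//B3LYP-D3(BJ)/def2-SVP in the gas phase. For the step from end to end it gives a reaction energy of 37.2 kcal/mol in electronic energy between the minima at the two ends of the path at M06-2X/def2-TZVP//B3LYP-D3(BJ)/def2-SVP in the gas phase.

That leaves the forecast to be held against these values, item by item. On the height of the climb, the blind forecast of 58.0 kcal/mol for the barrier in electronic energy above the minimum at the reactant end of the path at M06-2X/def2-TZVP//B3LYP-D3(BJ)/def2-SVP in the gas phase came out 5.5 kcal/mol too high. On the look of the saddle point, the blind forecast that the transition state would be late does not hold: the transition state is central. On the forming bond, the blind forecast of 1.22 Å for N4-H7 at the transition state came out 0.07 Å too short, which counts as a hit. On the breaking bond, the forecast of 1.40 Å for N7-H7 came out 0.01 Å too short, which counts as a hit.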